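Here is today's problem. Take the rearrangement `C[C:4](C[N:5](C)[CH2:7]C)=[O:3]>>C[C:4]1([O:3][CH2:7]C)C[N:5]1C`, in which an amino ketone becomes a three-membered ring that holds nitrogen and carries an ethoxy group. How high is the barrier, and what is the reaction energy? The convention for the answer: the level is B3LYP-D3/TZVP in the gas phase and the energies are given in electronic energy, unless something else is named; a barrier is counted from the reactant as the data set optimised it on its own. The saddle point and the energies, at B3LYP-D3/TZVP, come from the RGD1 data set, which assigned the saddle point to this reaction with a trained classifier and reports no path followed from it at a DFT level; ours, on the data set's geometries, are the bond orders and charges, at B3LYP-D3(BJ)/def2-SVP.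

Now the solution, and you begin with the drawn structures. In the reactant, N5 carries a methyl group, an ethyl group through C7, and a methylene group that is bonded to the carbonyl carbon C4. One carbon stands between N5 and C4. In the product, N5 is bonded to C4 directly, so a ring of three atoms has closed: N5, the methylene carbon and C4. Where is the ethyl group in the product? On O3.

List the changes. N5-C4 forms. C7-O3 forms. C7-N5 breaks. C4-O3 drops to a single bond. The four reacting atoms N5, C4, O3 and C7 make a ring of four at the saddle point, with the ethyl carbon held between nitrogen and oxygen.

What do you have to find out about that saddle point? How close each pair of atoms stands, how far each bond has changed, and what the climb costs.

Take the distances. The calculation gives 1.49 Å for N5-C4 and 2.19 Å for C7-O3 and 2.20 Å for C7-N5 at the transition state.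

For the bond orders you need a definition: bond orders are Wiberg bond orders in the IAO basis and charges are IAO charges, at B3LYP-D3(BJ)/def2-SVP on the data set's geometries. For the ring-closing bond the calculation gives a bond order of 0.84 for N5-C4 at the transition state, and for the carbonyl bond a bond order of 1.17 for C4-O3. What holds C7 there? The calculation gives a bond order of 0.38 for C7-O3 and a bond order of 0.39 for C7-N5.

How far has each bond come? On the ring closure, N5-C4 has made 86% of its change in bond order. On the two bonds at C7, C7-O3 has made 40% of its change in bond order, and C7-N5 has made 61% of its change in bond order. Comparing the two new bonds, at the transition state, C7-O3 is less advanced than N5-C4. Comparing the two bonds at C7, at the transition state, C7-N5 is further along than C7-O3. The calculation also gives a synchronicity of 0.81 at the transition state.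

Where does the saddle point stand between the two sides? On average the three forming and breaking bonds stand at 63% of their change in bond order at the transition state, and the transition state is late.

How is the charge spread over oxygen and the ethyl carbon? The calculation gives O3 with a charge of -0.61 e at the transition state and C7 with a charge of -0.06 e.

Now the energies. How high is the climb? The calculation gives a barrier of 89.5 kcal/mol in electronic energy at B3LYP-D3/TZVP in the gas phase (above the reactant as the data set optimised it on its own). What separates the two sides? The calculation gives a 28.1 kcal/mol reaction energy in electronic energy at B3LYP-D3/TZVP in the gas phase (between the molecules of the two sides, each as the data set optimised it on its own). And the way back? For that the calculation gives a reverse barrier of 61.3 kcal/mol in electronic energy at B3LYP-D3/TZVP in the gas phase (above the product as the data set optimised it on its own).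

The answer: a barrier of 89.5 kcal/mol in electronic energy at B3LYP-D3/TZVP in the gas phase (above the reactant as the data set optimised it on its own); a reaction energy of 28.1 kcal/mol in electronic energy at B3LYP-D3/TZVP in the gas phase (between the molecules of the two sides, each as the data set optimised it on its own).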